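The groups at the reacting atoms can be read straight from the drawing: `[CH:5]#[N+:9][CH2-:3].CC(=O)N[C:1](C)=[CH2:8]>>CC(=O)N[C@@:1]1(C)[CH:5]=[N:9][CH2:3][CH2:8]1`. As drawn, from left to right, this step is a 1,3-dipolar cycloaddition of a nitrile ylide to an alkene. The ylide `[CH:5]#[N+:9][CH2-:3]` is a three-atom chain with only hydrogens as substituents: C5 carries one hydrogen and a triple bond to the positively charged N9, and C3, bonded to N9, is a methylene end with the formal negative charge. The two ends of the alkene `[CH2:8]=[C:1](C)NC(C)=O` differ. C1 carries a methyl group and the nitrogen of an acetamide group, whereas C8 is a plain methylene end. Two bonds form: C5-C1 joins the ylide's hydrogen-bearing carbon to the substituted alkene carbon, and C3-C8 joins the two methylene ends. C1-C8 drops to a single bond. The new five-membered ring runs through C1, C5, N9, C3 and C8, with a double bond joining C5 to N9 and both formal charges gone. C1 is now a stereocentre bearing the methyl group, the acetamide nitrogen and two ring carbons. The geometries come from B3LYP-D3(BJ)/def2-SVP; the barriers, electronic energies in the gas phase, count from the separated molecules. This step's barrier reads 14.0 kcal/mol at B3LYP/def2-SVP and 6.9 kcal/mol at B3LYP-D3(BJ)/def2-SVP, a move by -7.1 kcal/mol. Of its class 105 steps are computed alike: for them that move has a median of -7.1 kcal/mol, and eight of ten lie between -8.1 kcal/mol and -6.3 kcal/mol: this step lies inside that span. To estimate the barrier at B3LYP-D3(BJ)/def2-SVP of a next step computed alike, take its barrier at B3LYP/def2-SVP, add the median of the class and keep 1.0 kcal/mol as allowance; eight of ten or more of the counted steps lay inside. If nothing is added, this step's barrier at B3LYP/def2-SVP is 7.1 kcal/mol off the one at B3LYP-D3(BJ)/def2-SVP; the class's median added gives a sum of 6.9 kcal/mol, 0.0 kcal/mol away: within the allowance. This step belongs to the 105 steps counted.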